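`c1c[n:8][c:2]([N:3]=[N+:7]=[N-:4])cn1>>c1c[n:8]2[n:4][n:7][n:3][c:2]2cn1`

`FC(F)(F)Oc1c[n:8][c:2]([N:3]=[N+:7]=[N-:4])cn1>>FC(F)(F)Oc1c[n:8]2[n:4][n:7][n:3][c:2]2cn1`

As drawn, from left to right, either reaction is an azide-tetrazole ring closure.

The hydrogen member and the trifluoromethoxy member share one reacting core: a pyrazine, a six-membered ring with two nitrogen atoms set opposite each other, carrying an azide group on C2. The azide is a chain of three nitrogen atoms, joined to the ring through N3, with N7 in the middle, formally positive, and N4 at the end, formally negative. N8 is a ring nitrogen bonded directly to C2. In both reactions the terminal atom N4 bonds to N8: the N8-N4 bond forms, and no bond breaks. The five atoms C2, N3, N7, N4 and N8 make up the new ring. The two members differ at one position. In the hydrogen member, the ring carbon across from C2 bears a hydrogen atom; in the trifluoromethoxy member, that carbon bears the trifluoromethoxy group, attached through its oxygen. This carbon is bonded to neither C2 nor N8: it lies three bonds from C2 and two from N8. Each product is a tetrazole ring fused to the six-membered ring through the shared atoms C2 and N8, and the trifluoromethoxy member's product keeps its group on the same carbon.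

No structure is optimised anew for either level: the geometries are those of B3LYP-D3(BJ)/def2-SVP; all barriers here are electronic energies in the gas phase; two barriers that lie 1.0 kcal/mol or less apart count as too close to call; both members' barriers are counted from the reactant at its lowest located minimum. At B3LYP/def2-SVP, the hydrogen member has a barrier of 22.2 kcal/mol and the trifluoromethoxy member one of 24.4 kcal/mol, a gap of 2.2 kcal/mol with the hydrogen member as the lower. The hydrogen member comes to a barrier of 21.6 kcal/mol at B3LYP-D3(BJ)/def2-SVP, the trifluoromethoxy member to one of 23.8 kcal/mol; the hydrogen member's is the lower by 2.2 kcal/mol. With the change of level the hydrogen member's barrier moves by -0.6 kcal/mol and the trifluoromethoxy member's by -0.6 kcal/mol: taken as the trifluoromethoxy member's barrier less the hydrogen member's, the gap is +2.2 kcal/mol before the change and after, the same to the tenth. Taking the counted pairs of the class together, 424 pairs of 368 reactions, the same change of level moves a barrier by 0.6 kcal/mol in the median and a pair's gap by 0.1 kcal/mol, sizes without sign; eight of ten gaps move by 0.1 kcal/mol or less; 86 of the pairs have a gap that is called at B3LYP/def2-SVP: at B3LYP-D3(BJ)/def2-SVP the order is kept in 79 of these, turned round in none and too close to call in 7; this pair is among those counted. If a further pair of this class is in question, what the gap is at B3LYP/def2-SVP serves as the estimate at B3LYP-D3(BJ)/def2-SVP, and eight of ten stay within 0.1 kcal/mol of that; the barriers themselves move at least twice as far: 0.6 kcal/mol in the median against 0.1 kcal/mol; none of these numbers says how accurate either level is. This pair's own move of the gap, 0.0 kcal/mol, lies within the 0.1 kcal/mol that covers eight cases of ten; the order of the two holds, with the hydrogen member the lower at B3LYP/def2-SVP as at B3LYP-D3(BJ)/def2-SVP.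

How often such an estimate holds was counted on some computed cases of the class; for further cases it may hold less often.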